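Two bonds have to be made in `CC(=O)/[CH:6]=[N+:8](/C)[O-:9].COC[CH:3]=[CH2:7]>>COC[C@@H:3]1[C@@H:6](C(C)=O)[N:8](C)[O:9][CH2:7]1`: C6-C3 and O9-C7. No drawn bond is broken outright, yet C6-N8 drops to a single bond and C3-C7 drops to a single bond. The step drawn here, read from left to right, is a 1,3-dipolar cycloaddition of a nitrone to an alkene. On the left, C6 carries the acetyl group and a hydrogen and is double-bonded to N8; N8 bears the positive charge and a methyl group, and O9 on N8 bears the negative charge. N8 is the middle atom of the three-atom unit C6, N8, O9. In the partner, C3 carries the methoxymethyl group and C7 is the methylene end of the double bond. As drawn, C6 bonds to C3 and O9 bonds to C7, so C6, N8, O9, C7 and C3 close a ring of five atoms in the product. In the product the formal charges on N8 and O9 are gone, and C3 and C6 are stereocentres. The reacting atoms form a ring of five atoms at the transition state, which is endo with the methoxymethyl group as reference group and s-trans at the carbonyl group on C6.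

Three things are open along the path: where the transition state lies, how high it stands, and whether the new bonds change together. Unless something else is named, barriers are counted from the complex of the two partners and given in electronic energy, in the gas phase, at B3LYP-D3(BJ)/def2-SVP. Likewise, bond orders are Wiberg bond orders in the IAO basis and charges are IAO charges. The atom pairs to watch are C6 with C3 and O9 with C7: 1% of the way along the stretch of the path in which the bonds change, the electronic energy at B3LYP-D3(BJ)/def2-SVP in the gas phase lies 4.9 kcal/mol above the complex of the two partners; C6-C3 measures 2.73 Å (bond order 0.05), O9-C7 measures 2.53 Å (0.07).

Where does the transition state lie? 52% of the stretch of the path in which the bonds change lies before the transition state. How high is the barrier? The climb comes out as a barrier that comes to 15.8 kcal/mol above the complex of the two partners, in electronic energy at B3LYP-D3(BJ)/def2-SVP in the gas phase. Beside it stands a barrier that comes to 18.0 kcal/mol above the complex of the two partners, in electronic energy at ωB97M-V/def2-TZVP//B3LYP-D3(BJ)/def2-SVP in the gas phase.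

Do C6-C3 and O9-C7 change together or one after the other? Along the path O9-C7 and C6-C3 change together. Along the path the bonds change in one stage. At which point of the stretch is each of the two half changed? C6-C3 is half changed at 58% of the stretch of the path in which the bonds change, and O9-C7 is half changed at 57% of that stretch. How far have the two forming bonds come at the transition state, counted in bond order? The two forming bonds have made 41% of their change in bond order at the transition state, on average: by that measure (under 40% early, over 60% late) it is central; where it lies on the way, in per cent of the stretch, is another measure.

Attention now returns to the pairs C6 with C3 and O9 with C7: 52% of the way along the stretch of the path in which the bonds change, the electronic energy at B3LYP-D3(BJ)/def2-SVP in the gas phase lies 15.8 kcal/mol above the complex of the two partners; C6-C3 measures 2.16 Å (bond order 0.39), O9-C7 measures 2.03 Å (0.41). From the point at 52% of that stretch the energy has 35.7 kcal/mol yet to fall to the minimum at the product end of the path. Computed for the whole step is a reaction energy that comes to -19.9 kcal/mol between the minima at the two ends of the path, in electronic energy at B3LYP-D3(BJ)/def2-SVP in the gas phase.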